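Look at the step as drawn: `[CH2:1]=[S+:4][O-:8].COC(=O)C[C:7]#[CH:6]>>COC(=O)C[C:7]1=[CH:6][O:8][S:4][CH2:1]1`. In one partner, C1 is a methylene end double-bonded to S4, S4 carries the positive charge, and O8 on S4 carries the negative charge. In the other partner, C6 is the alkyne carbon that bears a hydrogen, and C7 bears a methylene group that leads on to the ester group. Which bonds must change? C1-C7 forms and O8-C6 forms, and a five-membered ring of C1, C7, C6, O8 and S4 closes. C1-S4 drops to a single bond, and C7-C6 is drawn triple on the left and double on the right.

The step drawn here, read from left to right, is a 1,3-dipolar cycloaddition of a sulfine (a thiocarbonyl oxide) to an alkyne.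

How high is the barrier of this step? Which kind of energy do you quote, and where do you start counting? Unless the sentence names something else, read every energy as electronic energy at ωB97M-V/def2-TZVP on geometries from B3LYP-D3(BJ)/def2-SVP in the gas phase and every barrier as measured from the separated molecules. On that convention the calculation gives the step a 22.0 kcal/mol barrier above the separated molecules, in electronic energy at ωB97M-V/def2-TZVP//B3LYP-D3(BJ)/def2-SVP in the gas phase.

Now go through the kinds of energy. Take zero-point energy next: here you have a 23.8 kcal/mol barrier above the separated molecules, in electronic energy with zero-point energy at ωB97M-V/def2-TZVP//B3LYP-D3(BJ)/def2-SVP in the gas phase. Enthalpy gives the step a 23.1 kcal/mol barrier above the separated molecules, in enthalpy at ωB97M-V/def2-TZVP//B3LYP-D3(BJ)/def2-SVP in the gas phase. What happens when free energy takes over? The computed value is a 36.3 kcal/mol barrier above the separated molecules, in free energy (harmonic, 1 atm) at ωB97M-V/def2-TZVP//B3LYP-D3(BJ)/def2-SVP in the gas phase.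

What about the soft vibrations? The treatment of low modes after Grimme gives each vibration an entropy between that of a harmonic oscillator and that of a free rotor, closer to the rotor the softer the vibration, and it leaves zero-point energy and enthalpy harmonic. With that treatment you arrive at a 36.8 kcal/mol barrier above the separated molecules, in free energy (low modes after Grimme, 1 atm) at ωB97M-V/def2-TZVP//B3LYP-D3(BJ)/def2-SVP in the gas phase. Last comes the standard state. The harmonic treatment now gives a 34.4 kcal/mol barrier above the separated molecules, in free energy (harmonic, 1 M) at ωB97M-V/def2-TZVP//B3LYP-D3(BJ)/def2-SVP in the gas phase. The low-mode treatment gives a 34.9 kcal/mol barrier above the separated molecules, in free energy (low modes after Grimme, 1 M) at ωB97M-V/def2-TZVP//B3LYP-D3(BJ)/def2-SVP in the gas phase.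

Where else can you start the count? Here the calculation gives a 27.1 kcal/mol barrier above the complex of the two partners, in electronic energy at ωB97M-V/def2-TZVP//B3LYP-D3(BJ)/def2-SVP in the gas phase. The same zero also carries a 29.6 kcal/mol barrier above the complex of the two partners, in free energy (low modes after Grimme, 1 M) at ωB97M-V/def2-TZVP//B3LYP-D3(BJ)/def2-SVP in the gas phase. Counted from the complex of the two partners the barrier in electronic energy at B3LYP-D3(BJ)/def2-SVP in the gas phase is 7.8 kcal/mol higher than counted from the separated molecules. Keep basis-set superposition in mind: with a double-zeta basis, partners that sit close use each other's basis functions, so the complex and the saddle point both come out a few kcal/mol too low relative to the separated molecules.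

Where does the step lead? The path ends with a -48.1 kcal/mol reaction energy between the minima at the two ends of the path, in electronic energy at ωB97M-V/def2-TZVP//B3LYP-D3(BJ)/def2-SVP in the gas phase. The same path carries a -59.3 kcal/mol reaction energy between the minima at the two ends of the path, in electronic energy at B3LYP-D3(BJ)/def2-SVP in the gas phase.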